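`CC[C:2](=[CH2:1])[O:3][B:6](C)C.C[CH:5]=[O:8]>>CC[C:2]([CH2:1][C@@H:5](C)[O:8][B:6](C)C)=[O:3]`

`C[B:6](C)[O:3][C:2](CC#N)=[CH2:1].C[CH:5]=[O:8]>>C[B:6](C)[O:8][C@@H:5](C)[CH2:1][C:2](CC#N)=[O:3]`

The pair shown is made of two reactions of a single class: each time, from left to right as drawn, an aldol addition of a boron enolate to an aldehyde over a ring of six in which boron passes from the enolate's oxygen to the aldehyde's.

The ethyl member and the cyanomethyl member share their aldehyde, in which C5 is double-bonded to O8, and their boron unit, in which B6 bears two methyl groups. In each enolate, B6 is bonded to O3, O3 to C2, and C2 is double-bonded to the methylene end C1. Each left-hand side holds these two separate molecules; each right-hand side holds one open-chain molecule, a ketone at C2 with boron on O8. In both members, C1-C5 forms, joining the methylene end to the aldehyde carbon, B6-O8 forms, and O3-B6 breaks. C1-C2 drops to a single bond, C2-O3 rises to a double bond, and O8-C5 drops to a single bond. The one group that differs stands on C2: an ethyl group in the ethyl member, a cyanomethyl group in the cyanomethyl member. In each, a methylene carbon bonded to C2 bears a methyl group in the first case and a cyano group in the second. On the left-hand side the group stands on C2, next to C1 and O3. On the right-hand side it keeps that place, on the ketone carbon C2, with C1 between it and C5.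

Only the level changes; the reaction energies stay electronic and in the gas phase; right-hand side less left-hand side, taken between the separate, relaxed molecules of the two sides: that is either member's reaction energy; which member has the lower, that is the more negative, reaction energy is said only for differences above 1.0 kcal/mol; reactants and products keep the structures optimised at B3LYP-D3(BJ)/def2-SVP, at whichever level their energy is computed. For the reaction energy at B3LYP-D3(BJ)/def2-SVP the calculation returns -32.0 kcal/mol for the ethyl member and -31.1 kcal/mol for the cyanomethyl member; the two differ by 0.9 kcal/mol: too close to call. Taken at ωB97M-V/def2-TZVP, the reaction energy is -30.7 kcal/mol in the ethyl member's case and -29.5 kcal/mol in the cyanomethyl member's; the difference comes to 1.2 kcal/mol, and the lower value belongs to the ethyl member. Run the cyanomethyl member's reaction forwards and the ethyl member's backwards, on paper: the energy of that exchange is the cyanomethyl member's reaction energy less the ethyl member's. On going from B3LYP-D3(BJ)/def2-SVP to ωB97M-V/def2-TZVP the reaction energy of the ethyl member shifts by +1.3 kcal/mol, the one of the cyanomethyl member by +1.6 kcal/mol: the difference goes from +0.9 kcal/mol to +1.2 kcal/mol, a change of 0.3 kcal/mol. Within the class (43 counted pairs from 38 reactions), 0.3 kcal/mol is the median size of a difference's change, 1.4 kcal/mol that of a reaction energy's shift; in eight pairs out of ten the change is 0.8 kcal/mol or less; for the 29 pairs that can be ranked at B3LYP-D3(BJ)/def2-SVP, the ranking at ωB97M-V/def2-TZVP is the same in 27, reversed in none and too close to call in 2; this pair was itself counted for the class. For a pair of the class that was not counted, the difference at ωB97M-V/def2-TZVP can be put equal to the one at B3LYP-D3(BJ)/def2-SVP, a rule that is off by 0.8 kcal/mol or less eight times out of ten; the lower member stays the lower in 27 of 29 pairs that can be ranked; one reaction energy alone shifts by 1.4 kcal/mol in the median, at least double the 0.3 kcal/mol of a difference; what is measured is the change of level, not the error of either level. Carried over unchanged, this pair's difference would be off by 0.3 kcal/mol, within the 0.8 kcal/mol allowed; no ranking can be given at B3LYP-D3(BJ)/def2-SVP; at ωB97M-V/def2-TZVP the ethyl member is the lower.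

How often such an estimate holds was counted on some computed cases of the class; for further cases it may hold less often.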